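`C/[N+:4]([CH2-:3])=[CH:7]\C#N.NC(=O)[CH:9]=[CH2:2]`

Which bonds change in this step, which atoms do they join, and what barrier does the step have? A cyano group sits on C7 and a primary amide group on C9 in the reaction `C/[N+:4]([CH2-:3])=[CH:7]\C#N.NC(=O)[CH:9]=[CH2:2]>>C[N:4]1[CH2:3][CH2:2][C@@H:9](C(N)=O)[C@@H:7]1C#N`. The step drawn here, read from left to right, is a 1,3-dipolar cycloaddition of an azomethine ylide to an alkene. The ylide is `C/[N+:4]([CH2-:3])=[CH:7]\C#N`. Its reacting chain runs through C3, N4 and C7, and a methyl group is the third substituent on N4. N4 carries the formal positive charge, and C3, an unsubstituted methylene end, carries the formal negative charge. A double bond joins N4 to C7, and C7 holds one hydrogen beside its cyano group. The alkene is `NC(=O)[CH:9]=[CH2:2]`. Its C9 holds one hydrogen and the carbonyl carbon of the amide group, while its C2 is a terminal methylene carbon with two hydrogens and no other group. Each end of the ylide chain meets one alkene carbon: C7 meets C9, and C3 meets C2. Two bonds form, C7-C9 and C3-C2, and C9-C2 and N4-C7 each drop to a single bond. The transition state of this step is exo, with the amide carbonyl group s-cis to the reacting C9-C2 double bond. The product `CN1CC[C@@H](C(N)=O)[C@@H]1C#N` is an uncharged five-membered ring of one nitrogen and four carbons. The cyano and amide groups stand on adjacent ring carbons, and the methyl group stands on the ring nitrogen. The two substituted ring carbons are stereocentres as drawn. Gas phase, electronic energies, barriers from the complex of the two partners; the geometries come from B3LYP-D3(BJ)/def2-SVP. The two molecules first bind to a complex that lies 9.5 kcal/mol below them at M06-2X/def2-TZVP; the saddle point lies above that complex and 5.8 kcal/mol below the separated molecules: hence the barriers here count from the complex. -0.3 kcal/mol: by so much this step's barrier moves from M06-2X/def2-TZVP, 3.7 kcal/mol, to ωB97M-V/def2-TZVP, 3.4 kcal/mol. Among the 308 steps of its class computed alike the median move is -0.3 kcal/mol; between -0.6 kcal/mol and +0.2 kcal/mol lie eight of ten: this step lies inside that span. The class's median move, -0.3 kcal/mol, is small: what counts on a next step of this class computed alike is the allowance: the barrier at M06-2X/def2-TZVP with the median added came within 0.5 kcal/mol of the barrier at ωB97M-V/def2-TZVP in eight of ten or more of these steps. For this step the sum is 3.4 kcal/mol and the barrier at ωB97M-V/def2-TZVP 3.4 kcal/mol: 0.0 kcal/mol apart, within the allowance; without the median added the miss is 0.3 kcal/mol; this step is one of the 308 steps counted.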